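Let us start with what the drawing gives us. In `CC[C:1]#[N+:7][O-:2]` an ethyl group sits on C1, the carbon end of the chain C1, N7, O2. The partner `CS[CH:9]=[CH2:4]` carries a methylthio group on C9, and C4 is its bare methylene end. The second member has a 2-chlorophenyl group on C1, in `Clc1ccccc1[C:1]#[N+:7][O-:2]`, and nothing else is changed. The one change therefore sits directly on an atom that gains a bond. C1-C9 forms at the carbon holding the varied group, and O2-C4 forms at the other end of the chain. Each product, `CCC1=NOC[C@@H]1SC` and `CS[C@H]1CON=C1c1ccccc1Cl`, has a ring of five atoms.

From these structures the forecaster reasoned that two effects would pull against each other. It reasoned that a chlorine-bearing aryl group would lower the empty orbital of the dipole, and it expected a stronger donation from the alkene at the transition state. The forecaster expected the aryl ring to conjugate with the dipole in the reactant, and it thought that bending the dipole would cost distortion energy that the ethyl compound should be spared. It expected the ortho chlorine to twist the ring and weaken its electronic help, with repulsion toward the methylthio group on C9. The forecaster thought the ethyl group would neither stabilize the reactant much nor press on the forming bond. The forecaster judged that these penalties would outweigh the orbital advantage. It concluded that the ethyl member should have the lower barrier, and it guessed a figure for the gap by which that member would lie below the other.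

For the energies, the level is ωB97M-V/def2-TZVP//B3LYP-D3(BJ)/def2-SVP in the gas phase and the energies are given in electronic energy, unless something else is named; a barrier is counted from the separated molecules. The blind forecast that the ethyl member would have the lower barrier holds: the barrier in electronic energy above the separated molecules at ωB97M-V/def2-TZVP//B3LYP-D3(BJ)/def2-SVP in the gas phase for the 2-chlorophenyl member, 17.1 kcal/mol, is higher than that for the ethyl member, 16.0 kcal/mol. On the size of the gap, the blind forecast of 1.5 kcal/mol for the gap by which the ethyl member would lie below the other, both barriers taken in electronic energy above the separated molecules at ωB97M-V/def2-TZVP//B3LYP-D3(BJ)/def2-SVP in the gas phase, came out 0.4 kcal/mol too large, which counts as a hit. With the 2-chlorophenyl group on C1, the barrier in electronic energy above the separated molecules at ωB97M-V/def2-TZVP//B3LYP-D3(BJ)/def2-SVP in the gas phase of the 2-chlorophenyl member lies 1.1 kcal/mol above that of the ethyl member.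

We turn to the saddle points of the two members. The varied group stands on C1, and we ask about C1-C9 now. C1-C9 at the transition state of the 2-chlorophenyl member, 2.22 Å, is longer than that bond at the transition state of the ethyl member, 2.18 Å. At the other end of the chain we look at O2-C4. O2-C4 at the transition state of the ethyl member, 2.27 Å, is longer than that bond at the transition state of the 2-chlorophenyl member, 2.23 Å.

We need a scale for how far each bond has come: the bond orders are of Wiberg's kind, in the IAO basis, at B3LYP-D3(BJ)/def2-SVP. On that scale, the two members are about the same in the share of its change in bond order that C1-C9 has made and the share of its change in bond order that O2-C4 has made, all at the transition state. As for the place on the path, the transition state is early in both members.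

Where does the step end? The reaction energy in electronic energy between the separate, relaxed molecules of the two sides at ωB97M-V/def2-TZVP//B3LYP-D3(BJ)/def2-SVP in the gas phase for the ethyl member, -47.4 kcal/mol, and that for the 2-chlorophenyl member, -46.8 kcal/mol, are about the same.

Finally, the barriers once again: the barrier in electronic energy above the separated molecules at B3LYP-D3(BJ)/def2-SVP in the gas phase for the ethyl member, 11.1 kcal/mol, and that for the 2-chlorophenyl member, 11.9 kcal/mol, are about the same.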